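I start with the drawn reactant, `C[C:5](=[C:9]=O)/[CH:4]=[CH:1]/N`. C5 carries a methyl group and a double bond to C9. C9 in turn carries a double bond to oxygen. C5 is also joined to C4 by a single bond. C4 and C1 share a double bond. C1 bears the amino group. That is a chain of four carbons, C9, C5, C4, C1, with the two ends unbonded.

Now the product, `C[C:5]1=[CH:4][CH:1](N)[C:9]1=O`. C1 is joined to C9, so a ring of four carbons closes. I go through the bonds one at a time. C1-C9 forms. C5-C9 drops to a single bond. C5-C4 rises to a double bond. C4-C1 drops to a single bond. The oxygen stays on C9 as a carbonyl group. The amino group stays on C1, which now has four single bonds. The methyl group stays on C5.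

At the saddle point the reacting atoms form a ring of four atoms. The saddle point and the minima on both sides of it were optimised at B3LYP-D3(BJ)/def2-SVP in the gas phase. Every other level is a single point on those geometries.

What do I want to know? How high is the barrier at the level of the geometries? What do the other two levels make of it? How does the reaction energy come out at each level? By how much does the barrier move when the level changes?

I fix the convention before any energy: unless something else is named, an energy here is an electronic energy at B3LYP-D3(BJ)/def2-SVP in the gas phase, and a barrier is counted from the minimum at the reactant end of the path.

Barriers come before anything else. As computed, with the saddle point and the minima on both sides kept as optimised at B3LYP-D3(BJ)/def2-SVP, the barrier in electronic energy above the minimum at the reactant end of the path in the gas phase comes to 24.0 kcal/mol at B3LYP-D3(BJ)/def2-SVP, 24.3 kcal/mol at B3LYP/def2-SVP and 25.1 kcal/mol at ωB97M-V/def2-TZVP.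

Next the two ends of the path. For the ring closure the level of the geometries yields a reaction energy in electronic energy between the minima at the two ends of the path at B3LYP-D3(BJ)/def2-SVP in the gas phase that comes to 3.3 kcal/mol. The same functional with the dispersion term left off has a reaction energy in electronic energy between the minima at the two ends of the path at B3LYP/def2-SVP//B3LYP-D3(BJ)/def2-SVP in the gas phase that comes to 3.5 kcal/mol. The third level returns a reaction energy in electronic energy between the minima at the two ends of the path at ωB97M-V/def2-TZVP//B3LYP-D3(BJ)/def2-SVP in the gas phase that comes to -0.5 kcal/mol.

Now the shifts of the barrier, same order of levels. For the second level, in electronic energy in the gas phase, the change from B3LYP-D3(BJ)/def2-SVP to B3LYP/def2-SVP//B3LYP-D3(BJ)/def2-SVP moves the barrier, counted from the minimum at the reactant end of the path, by 0.3 kcal/mol, which counts as about the same. For the third level, in electronic energy in the gas phase, the change from B3LYP-D3(BJ)/def2-SVP to ωB97M-V/def2-TZVP//B3LYP-D3(BJ)/def2-SVP raises the barrier, counted from the minimum at the reactant end of the path, by 1.1 kcal/mol.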